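How high is the barrier when a rhodium centre opens a furan carbon-hydrogen bond held beside it by a pyrimidinone? The step in question is this: `[Rh+2:1]<-1<-2<-3<-4(<-[n:2]5c(=O)[nH]c(C)c(C(OCC)=O)c5-c5occ[cH:6]5)(<-[c]5(C)[c]4(C)[c-]3(C)[c]2(C)[c]51C)[O:3]C(C)=[O:5]>>[Rh+2:1]<-1<-2<-3<-45(<-[O:3]=C(C)[OH:5])(<-[n:2]6c(=O)[nH]c(c(c6-c6occ[c:6]65)C(=O)OCC)C)<-[c]5([c]1([c]2(C)[c]3(C)[c-]54C)C)C`. The step is a carbon-hydrogen cleavage at rhodium in which a bound carboxylate takes the hydrogen. In the drawing Rh1-C6 and H6-O5 form while C6-H6 breaks. A neural network potential named OrbMol v2 provided both geometries and energies. At the start Rh1 bears pentamethylcyclopentadienyl and acetate. O3 is the acetate oxygen on the metal and O5 is its partner. Nitrogen N2 of a pyrimidinone ring sits on Rh1 as well, and that ring carries a methyl group, an ethyl ester and a furan whose carbon C6 bears H6. The drawing omits it, but at the start C6 is in contact with Rh1. The start is the form with one carboxylate arm free, and the cost of reaching it from the chelate is left out. The complex holds a single positive charge in all, and no counterion was included. This is one step of the cycle, from a complex taken as already formed.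

The forecaster worked from the structures, the kind of step and a remark on the starting form, and saw no number. The forecaster reasoned that the costly stages, opening the chelating acetate and bringing the arene to the metal, were already paid for, which pointed to a modest barrier from this minimum. The cationic metal strongly acidified C6-H6, the electron-rich furan carbon took readily to the electrophilic rhodium, and the free oxygen O5 could reach H6 through a ring-shaped arrangement, all of which argued for a concerted saddle point, early to middle, with the new metal-carbon bond nearly formed and C6-H6 clearly stretched. Against this stood some strain, for the furan fused to the new metallacycle had wide exterior angles that pulled C6 away from the metal, and the methylated ring crowded the substituted pyrimidinone. For the energy change, the forecaster weighed strong metal-carbon and oxygen-hydrogen bonds against the lost carbon-hydrogen and metal-carboxylate bonds, with the neutral acid staying on the metal through O3. These terms almost cancelled and ring strain limited the gain, which led the forecaster to a step slightly downhill.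

The calculation puts figures on each of these judgements, beginning with the energies. OrbMol v2 aims to copy ωB97M-V/def2-TZVPD, and a small network trained at this level on like steps corrected the electronic energies. Electronic energies hold no zero-point energy, and a hydrogen moves in this step. Barriers start from the first minimum, as gas-phase electronic energy. The step passes over a 10.1 kcal/mol barrier. The barrier is that of a single initial conformer. The guess for the barrier, 9.0 kcal/mol, was 1.1 kcal/mol too low. The second minimum sits 6.1 kcal/mol below the first. The forecast of -2.0 kcal/mol for the end minus the start proved 4.1 kcal/mol too high.

The geometries follow the same path atom by atom. Rh1-C6 is 2.63 Å in the first minimum, 2.23 Å at the saddle and 2.04 Å in the second minimum. The guess of 2.16 Å for Rh1-C6 at the transition state proved 0.07 Å too short. C6-H6 is 1.08 Å in the first minimum and 1.34 Å at the saddle. The guess for C6-H6 at the saddle point, 1.33 Å, lay 0.01 Å too short. H6-O5 is 1.31 Å in the transition state and 0.98 Å in the second minimum. The angle C6-H6-O5 measures 167° in the transition structure. The new ring in the second minimum runs through Rh1, N2, two carbons and C6, and the acetic acid stays on the metal through O3. Rh1-O3 is 2.06 Å in the first minimum, 2.10 Å at the saddle point and 2.17 Å in the second minimum. The angle O3-Rh1-C6 measures 96° in the transition state. At the transition state the angle N2-Rh1-C6 is 79°, in the second minimum 78°.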